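In `C/[C:4](=[CH:7]/[C:8](c1ccncc1)=[O:6])[O:9][SiH:1](C)C>>C[C:4](/[CH:7]=[C:8](/c1ccncc1)[O:6][SiH:1](C)C)=[O:9]`, O6-Si1 has to form and O9-Si1 has to break. As drawn, from left to right, this step is a 1,5-shift of a silyl group between the two oxygens of a silyl enol ether of a 1,3-dicarbonyl compound.

On the left side, Si1 carries two methyl groups and a hydrogen and is bonded to O9. O9 is bonded to C4, which also bears a methyl group and is drawn with a double bond to C7. C7 is joined to C8, which carries the pyridine ring and is drawn with a double bond to O6. On the right side, Si1 is bonded to O6, and the double and single bonds of the chain have changed places. C4-O9 rises to a double bond, and C7-C4 drops to a single bond. C8-C7 rises to a double bond, and O6-C8 drops to a single bond. What does this transfer of Si1 between the two oxygens cost, and how far does that number differ from level to level?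

The saddle point and the minima on both sides were optimised at B3LYP-D3(BJ)/def2-SVP in gas phase. The levels B3LYP-D3(BJ)/6-31G(d) and ωB97X-D/6-311+G(d,p) are single points on those geometries. Barriers are counted from the reactant at its lowest located minimum; unless something else is named they are given in electronic energy, in the gas phase, at B3LYP-D3(BJ)/def2-SVP. Taking the change of basis set as the opening case, in electronic energy in the gas phase, the change from B3LYP-D3(BJ)/def2-SVP to B3LYP-D3(BJ)/6-31G(d)//B3LYP-D3(BJ)/def2-SVP moves the barrier, counted from the reactant at its lowest located minimum, by 0.6 kcal/mol, which counts as about the same. The second case changes both parts of the level: in electronic energy in the gas phase, the change from B3LYP-D3(BJ)/def2-SVP to ωB97X-D/6-311+G(d,p)//B3LYP-D3(BJ)/def2-SVP raises the barrier, counted from the reactant at its lowest located minimum, by 1.8 kcal/mol. Now the barriers themselves. For the transfer of Si1 from O9 to O6, the barrier in electronic energy above the reactant at its lowest located minimum in the gas phase, always with the saddle point and the minima on both sides as optimised at B3LYP-D3(BJ)/def2-SVP, comes to 6.5 kcal/mol at B3LYP-D3(BJ)/def2-SVP, 5.9 kcal/mol at B3LYP-D3(BJ)/6-31G(d) and 8.3 kcal/mol at ωB97X-D/6-311+G(d,p).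

How do the two ends of the step stand to each other? The calculation arrives at a reaction energy of -0.3 kcal/mol in electronic energy between the separate, relaxed molecules of the two sides at B3LYP-D3(BJ)/def2-SVP in the gas phase. Beside it stands a reaction energy of -0.6 kcal/mol in electronic energy between the separate, relaxed molecules of the two sides at B3LYP-D3(BJ)/6-31G(d)//B3LYP-D3(BJ)/def2-SVP in the gas phase. The third figure is a reaction energy of -0.5 kcal/mol in electronic energy between the separate, relaxed molecules of the two sides at ωB97X-D/6-311+G(d,p)//B3LYP-D3(BJ)/def2-SVP in the gas phase.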